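Let us begin at the board with what the drawing alone gives us. `COc1cccc([C:9]2=[CH:1][CH:8]=[CH:2][C@@H:7]2[SiH3:6])c1>>COc1cccc([C@@:9]2([SiH3:6])[CH:1]=[CH:8][CH:2]=[CH:7]2)c1` The carbocycle that changes here has five ring atoms. On the left, C7 carries the silyl group and one hydrogen. Its neighbour C9 carries a methoxyphenyl group, with the methoxy group meta to the point of attachment. On the right, C9 holds both the silyl group and the aryl group, and C7 keeps its hydrogen. So Si6-C7 breaks and Si6-C9 forms. The double bonds in the ring move as well: C9-C1 drops to a single bond, C1-C8 rises to a double bond, C8-C2 drops to a single bond, and C7-C2 rises to a double bond.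

As drawn, from left to right, this step is a [1,5]-sigmatropic shift of a silyl group around a cyclopentadiene ring.

Now we can put our questions on the board. How high is the saddle point between these two minima? Does that height move when we change the kind of energy we quote? Does it move when we change the method on the same structures? And where does the step end, measured from where it began?

Before we write any heights down, we fix the convention: energies are given in electronic energy at ωB97M-V/def2-TZVP//B3LYP-D3(BJ)/def2-SVP in the gas phase, unless something else is named, and a barrier is counted from the reactant at its lowest located minimum. The calculation places the saddle point at a 14.4 kcal/mol barrier in electronic energy above the reactant at its lowest located minimum at ωB97M-V/def2-TZVP//B3LYP-D3(BJ)/def2-SVP in the gas phase.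

Let us go through the kinds of energy in turn. With zero-point energy included, we have a 14.1 kcal/mol barrier in electronic energy with zero-point energy above the reactant at its lowest located minimum at ωB97M-V/def2-TZVP//B3LYP-D3(BJ)/def2-SVP in the gas phase. The enthalpy entry is a 13.7 kcal/mol barrier in enthalpy above the reactant at its lowest located minimum at ωB97M-V/def2-TZVP//B3LYP-D3(BJ)/def2-SVP in the gas phase. The free energy of activation is the difference in free energy between the transition state and the reactant, the quantity that enters the rate constant of a step. Here we write down a 14.6 kcal/mol barrier in free energy (harmonic, 1 atm) above the reactant at its lowest located minimum at ωB97M-V/def2-TZVP//B3LYP-D3(BJ)/def2-SVP in the gas phase. Treating the low modes differently gives a 14.6 kcal/mol barrier in free energy (low modes after Grimme, 1 atm) above the reactant at its lowest located minimum at ωB97M-V/def2-TZVP//B3LYP-D3(BJ)/def2-SVP in the gas phase. Changing the standard state gives a 14.6 kcal/mol barrier in free energy (harmonic, 1 M) above the reactant at its lowest located minimum at ωB97M-V/def2-TZVP//B3LYP-D3(BJ)/def2-SVP in the gas phase. With both changes made, we have a 14.6 kcal/mol barrier in free energy (low modes after Grimme, 1 M) above the reactant at its lowest located minimum at ωB97M-V/def2-TZVP//B3LYP-D3(BJ)/def2-SVP in the gas phase. We can also look at two of these steps as shifts. Going from electronic energy to enthalpy at B3LYP-D3(BJ)/def2-SVP in the gas phase moves the barrier, counted from the reactant at its lowest located minimum, by 0.7 kcal/mol, which counts as about the same. Going from electronic energy to free energy (harmonic, 1 atm) at B3LYP-D3(BJ)/def2-SVP in the gas phase moves the barrier, counted from the reactant at its lowest located minimum, by 0.2 kcal/mol, which counts as about the same.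

Next we leave the structures alone and change the method. Keeping the structures of the saddle point and of the minima on both sides as B3LYP-D3(BJ)/def2-SVP gave them, the barrier in electronic energy above the reactant at its lowest located minimum in the gas phase is 17.0 kcal/mol at B3LYP-D3(BJ)/def2-SVP, 14.7 kcal/mol at M06-2X/6-31G(d), 14.4 kcal/mol at PBE0-D3(BJ)/def2-SVP, 16.4 kcal/mol at ωB97X-D/6-311+G(d,p) and 14.4 kcal/mol at ωB97M-V/def2-TZVP. Now we take the methods one at a time. In electronic energy in the gas phase, the change from B3LYP-D3(BJ)/def2-SVP to M06-2X/6-31G(d)//B3LYP-D3(BJ)/def2-SVP lowers the barrier, counted from the reactant at its lowest located minimum, by 2.3 kcal/mol. In electronic energy in the gas phase, the change from B3LYP-D3(BJ)/def2-SVP to PBE0-D3(BJ)/def2-SVP//B3LYP-D3(BJ)/def2-SVP lowers the barrier, counted from the reactant at its lowest located minimum, by 2.6 kcal/mol. In electronic energy in the gas phase, the change from B3LYP-D3(BJ)/def2-SVP to ωB97X-D/6-311+G(d,p)//B3LYP-D3(BJ)/def2-SVP moves the barrier, counted from the reactant at its lowest located minimum, by 0.6 kcal/mol, which counts as about the same.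

Last, we ask where the step leads. The step has a reaction energy in electronic energy between the minima at the two ends of the path at B3LYP-D3(BJ)/def2-SVP in the gas phase that comes to 7.4 kcal/mol. It also has a reaction energy in electronic energy between the minima at the two ends of the path at ωB97M-V/def2-TZVP//B3LYP-D3(BJ)/def2-SVP in the gas phase that comes to 5.2 kcal/mol.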